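The ring of five reacting atoms at the saddle point is where the bonds change. I write the step down: `C/[N:6]=[N+:8](\C)[N-:1]C1CCC1.C[C:5]#[CH:9]>>C[N:6]1[N:8](C)[N:1](C2CCC2)[C:5](C)=[CH:9]1`. I read the left side atom by atom. N6 carries a methyl group and a double bond to N8. N8 carries the formal plus charge and a second methyl group. N1 carries the formal minus charge and the cyclobutyl ring. On the partner, C5 bears a methyl group, C9 bears a hydrogen, and a triple bond joins them. The right side tells me what must happen. Two bonds form: N6-C9 and N1-C5. N6-N8 drops to a single bond. C9-C5 is drawn triple on the left and double on the right. The step drawn here, read from left to right, is a 1,3-dipolar cycloaddition of an azimine to an alkyne.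

Now I fix where the numbers stand. The saddle point and the minima on both sides were optimised at B3LYP-D3(BJ)/def2-SVP, in gas phase. Every other level is a single point on those structures. How high is the barrier at the level of the geometry? What does each other level give for it? What does each give for the whole step? How large is each shift? I take these in turn.

Unless something else is named, an energy here is an electronic energy at B3LYP-D3(BJ)/def2-SVP in the gas phase and a barrier is counted from the separated molecules. For the climb to the saddle point, the calculation gives a barrier of 14.8 kcal/mol above the separated molecules, in electronic energy at B3LYP-D3(BJ)/def2-SVP in the gas phase.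

I take the other levels in this order: B3LYP/6-31G(d), B3LYP-D3(BJ)/def2-TZVP, M06-2X/def2-TZVP. The first of them yields a barrier of 22.2 kcal/mol above the separated molecules, in electronic energy at B3LYP/6-31G(d)//B3LYP-D3(BJ)/def2-SVP in the gas phase. The second yields a barrier of 19.0 kcal/mol above the separated molecules, in electronic energy at B3LYP-D3(BJ)/def2-TZVP//B3LYP-D3(BJ)/def2-SVP in the gas phase. The third ends on a barrier of 20.0 kcal/mol above the separated molecules, in electronic energy at M06-2X/def2-TZVP//B3LYP-D3(BJ)/def2-SVP in the gas phase.

Now the other end of the step, the product set against the two reactants. I begin where the geometry was found, with a reaction energy that comes to -54.2 kcal/mol between the separate, relaxed molecules of the two sides, in electronic energy at B3LYP-D3(BJ)/def2-SVP in the gas phase. The first single point gives a reaction energy that comes to -45.4 kcal/mol between the separate, relaxed molecules of the two sides, in electronic energy at B3LYP/6-31G(d)//B3LYP-D3(BJ)/def2-SVP in the gas phase. The second returns a reaction energy that comes to -45.8 kcal/mol between the separate, relaxed molecules of the two sides, in electronic energy at B3LYP-D3(BJ)/def2-TZVP//B3LYP-D3(BJ)/def2-SVP in the gas phase. The third returns a reaction energy that comes to -51.0 kcal/mol between the separate, relaxed molecules of the two sides, in electronic energy at M06-2X/def2-TZVP//B3LYP-D3(BJ)/def2-SVP in the gas phase.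

Last come the shifts of the barrier, in the same order, with the structures held fixed. I start with the first single point: going from B3LYP-D3(BJ)/def2-SVP to B3LYP/6-31G(d)//B3LYP-D3(BJ)/def2-SVP, in electronic energy in the gas phase, raises the barrier, counted from the separated molecules, by 7.4 kcal/mol. Then the second: going from B3LYP-D3(BJ)/def2-SVP to B3LYP-D3(BJ)/def2-TZVP//B3LYP-D3(BJ)/def2-SVP, in electronic energy in the gas phase, raises the barrier, counted from the separated molecules, by 4.2 kcal/mol. And the third: going from B3LYP-D3(BJ)/def2-SVP to M06-2X/def2-TZVP//B3LYP-D3(BJ)/def2-SVP, in electronic energy in the gas phase, raises the barrier, counted from the separated molecules, by 5.2 kcal/mol.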